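I start with what is drawn. The amino member reads `[H]/N=[CH:1]\[C:5](=C)/[C:9](N)=[CH:8]\C>>[H]/N=[CH:1]\[CH:8](C)[C:9](N)=[C:5]=C`. An imine carbon, C1, hangs on C5. C5 also carries an exocyclic methylene by a double bond, and it is singly bonded to C9. C9 is doubly bonded to C8, and C8 carries a methyl group. That is the skeleton in all four members.

Which bonds must change? C1-C8 forms. C5-C1 breaks. The imine-bearing carbon moves from one terminus of the three-carbon unit C5, C9, C8 to the other terminus. C9-C8 drops to a single bond. The link between C9 and C5 rises to a double bond, and C5 then sits in the middle of an allene. The reacting atoms C1, C5, C9 and C8 close a ring of four atoms at the transition state. I commit to that: one step, one migrating group, a four-atom ring.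

Now what differs. Only the group on C9. I write the reactants out: `[H]/N=[CH:1]\[C:5](=C)/[C:9](N)=[CH:8]\C` for amino, `[H]/N=[CH:1]\[C:5](=C)/[C:9](O)=[CH:8]\C` for hydroxy, `[H]/N=[CH:1]\[C:5](=C)/[CH:9]=[CH:8]\C` for hydrogen, `[H]/N=[CH:1]\[C:5](=C)/[C:9](C)=[CH:8]\C` for methyl. C9 is the middle atom of the three-carbon unit. It is bonded to both C5 and C8, and it has no bond to C1 on either side of the arrow. I can group the members as drawn. Amino and hydroxy put an atom with a lone pair directly on C9. Methyl puts a carbon there. Hydrogen puts nothing but a hydrogen atom there.

What would one expect from these drawings alone? The forecaster pictured C8 attacking the imine carbon while the electrons of the breaking bond flow into the new double bond. The forecaster reasoned that positive character should gather on C9 as this happens. A lone-pair group on C9 should then stabilise the transition state more than it stabilises the reactant. The forecaster judged nitrogen the stronger donor, so amino would come with the smallest barrier and hydroxy next. Methyl was expected to help only weakly, and it should come third. Hydrogen was expected to offer nothing and should sit at the top. The forecaster thought the stereo descriptors at C8 would not disturb this order.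

Now I need energies, and a convention for them: barriers are counted from the minimum at the reactant end of the path; unless something else is named they are given in electronic energy, in the gas phase, at ωB97M-V/def2-TZVP//B3LYP-D3(BJ)/def2-SVP.

On the ranking of the four: the blind forecast that the barriers would rise in the order the amino member, the hydroxy member, the methyl member and the hydrogen member holds: in rising order of the barrier in electronic energy above the minimum at the reactant end of the path at ωB97M-V/def2-TZVP//B3LYP-D3(BJ)/def2-SVP in the gas phase: the amino member, 82.7 kcal/mol; the hydroxy member, 86.1 kcal/mol; the methyl member, 91.4 kcal/mol; the hydrogen member, 94.2 kcal/mol. The computed spread is a range of 11.5 kcal/mol between the lowest and the highest value of the barrier in electronic energy above the minimum at the reactant end of the path at ωB97M-V/def2-TZVP//B3LYP-D3(BJ)/def2-SVP in the gas phase in the series.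

Next question: what travels along with these barriers? I take one quantity at a time. I want the state of the two bonds to C1 at the saddle point, and for that I need a definition: by bond order is meant the Wiberg bond order in the IAO basis, by charge the IAO charge, at B3LYP-D3(BJ)/def2-SVP.

I begin with the location of the saddle point along the path: the transition state is central in all four members.

Then the two bonds to C1, member by member. For amino, C1-C8 has covered 47% of the way to its product bond order at the transition state of the amino member, and C5-C1 has covered 59% of the way to its product bond order. For hydroxy, C1-C8 has covered 37% of the way to its product bond order at the transition state of the hydroxy member, and C5-C1 has covered 65% of the way to its product bond order. I note that C5-C1 is further along than C1-C8 at the transition state of the hydroxy member. In the methyl case, C1-C8 has covered 33% of the way to its product bond order at the transition state of the methyl member, while C5-C1 has covered 70% of the way to its product bond order. Here too C5-C1 is further along than C1-C8 at the transition state of the methyl member. With plain hydrogen on C9, C1-C8 has covered 30% of the way to its product bond order at the transition state of the hydrogen member, and C5-C1 has covered 71% of the way to its product bond order. Again, at the transition state of the hydrogen member, C5-C1 is further along than C1-C8.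

How does the progress of the forming bond go with the barrier?

Among the four members, in every pair that differs in both, the lower barrier in electronic energy above the minimum at the reactant end of the path at ωB97M-V/def2-TZVP//B3LYP-D3(BJ)/def2-SVP in the gas phase goes with the larger share of its change in bond order that C1-C8 has made at the transition state; in two further pairs the barrier differs though that share does not.

Now the charges. C5 is the atom that C1 leaves. The calculation lists the members in rising order of the charge on C5 at the transition state: the hydroxy member, -0.19 e; the amino member, -0.15 e; the methyl member, -0.09 e, and the hydrogen member, -0.07 e, about the same.

Among the four members, in four of the five pairs that differ in both, the lower barrier in electronic energy above the minimum at the reactant end of the path at ωB97M-V/def2-TZVP//B3LYP-D3(BJ)/def2-SVP in the gas phase goes with the more negative charge on C5 at the transition state, in the other one with the less negative; in one further pair the barrier differs though that charge does not.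

I turn to the two carbons that join. The amino saddle point carries a charge of 0.09 e on C1 at the transition state of the amino member and a charge of -0.22 e on C8. The hydroxy one has a charge of 0.11 e on C1 at the transition state of the hydroxy member and a charge of -0.21 e on C8. For methyl I find a charge of 0.11 e on C1 at the transition state of the methyl member and a charge of -0.19 e on C8. For hydrogen there is a charge of 0.11 e on C1 at the transition state of the hydrogen member and a charge of -0.19 e on C8.

One quantity is left, the energy difference between the two ends of the path. The amino rearrangement comes with a reaction energy for the amino member of 15.4 kcal/mol in electronic energy between the minima at the two ends of the path at ωB97M-V/def2-TZVP//B3LYP-D3(BJ)/def2-SVP in the gas phase. Its hydroxy counterpart has a reaction energy for the hydroxy member of 16.0 kcal/mol in electronic energy between the minima at the two ends of the path at ωB97M-V/def2-TZVP//B3LYP-D3(BJ)/def2-SVP in the gas phase. The computed path with methyl on C9 has a reaction energy for the methyl member of 13.9 kcal/mol in electronic energy between the minima at the two ends of the path at ωB97M-V/def2-TZVP//B3LYP-D3(BJ)/def2-SVP in the gas phase. The parent with hydrogen on C9 shows a reaction energy for the hydrogen member of 14.7 kcal/mol in electronic energy between the minima at the two ends of the path at ωB97M-V/def2-TZVP//B3LYP-D3(BJ)/def2-SVP in the gas phase.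

Does the reaction energy go along with the barrier here?

Among the four members, in every pair that differs in both, the lower barrier in electronic energy above the minimum at the reactant end of the path at ωB97M-V/def2-TZVP//B3LYP-D3(BJ)/def2-SVP in the gas phase goes with the higher reaction energy between the minima at the two ends of the path; in three further pairs the barrier differs though the reaction energy does not.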